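On seeing the structures, the forecaster thought of a cycloaddition in which a three-atom unit adds across a carbon-carbon triple bond and closes a ring. The drawn structures support the bookkeeping. Partner A is `CC[C:3]#[N+:9][O-:1]`, which bears O1, C3 and N9, and partner B is `COC(=O)[C:5]#[C:7]C(F)(F)F`, which bears C5 and C7. The whole change is `CC[C:3]#[N+:9][O-:1].COC(=O)[C:5]#[C:7]C(F)(F)F>>CC[c:3]1[n:9][o:1][c:5](C(=O)OC)[c:7]1C(F)(F)F`. Two bonds form, C3-C7 and O1-C5, and the product `CC[c:3]1[n:9][o:1][c:5](C(=O)OC)[c:7]1C(F)(F)F` contains a ring of five atoms as drawn. In partner A an ethyl group stands on C3. In partner B the ester group stands on C5 and the trifluoromethyl group on C7.

The forecaster reasoned that both groups on the triple bond pull electron density away from it, and that the alkyne should therefore be a good match for the carbon end of the other molecule. Here it mistook C3 for the more nucleophilic terminus, which in a nitrile oxide is the oxygen, and it took C3 to be the more polarisable end, while O1 was thought to be the harder and less reactive one. The forecaster argued that the ester group should leave C7 as the more electrophilic carbon. From this the carbon-carbon contact was expected to be the tighter of the two at the saddle point, and the carbon-oxygen contact was expected to be the more open. The forecaster judged that both contacts would still be long against the ring bonds of the product, that the two linear units would be bent only slightly, and that the saddle point should therefore lie early on the path. For the barrier, the forecaster reasoned that a reactive three-atom unit and an activated alkyne should keep the climb small, but that bending two linear molecules while two bonds form would cost some distortion energy.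

The geometry comes before the energies. At the saddle point the reacting atoms form a ring of five atoms. The optimised structure has C3-C7 measuring 2.22 Å at the transition state. The forecast of 2.20 Å for C3-C7 was 0.02 Å too short, which counts as a hit. For the second contact the calculation finds O1-C5 measuring 2.33 Å. As to this oxygen-carbon distance, the forecast of 2.40 Å for O1-C5 was 0.07 Å too long, which counts as a hit.

The next question is how far the bonding has changed at these distances. For what comes next, bond orders are Wiberg bond orders in the IAO basis and charges are IAO charges, at B3LYP-D3(BJ)/def2-SVP. The two contacts carry a C3-C7 bond order of 0.27 at the transition state and an O1-C5 bond order of 0.19. On average the two forming bonds stand at 19% of their change in bond order. The bonds inside the two partners can be asked about as well: the saddle point shows a C3-N9 bond order of 2.14 and a C7-C5 bond order of 2.49. On the position of the saddle point along the path, the blind forecast that the transition state would be early holds: this is an early transition state.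

What remains is the cost of reaching this geometry. By convention, energies are given in electronic energy at ωB97M-V/def2-TZVP//B3LYP-D3(BJ)/def2-SVP in the gas phase, unless something else is named, and a barrier is counted from the complex of the two partners. The bending of the two molecules can be priced separately, and the 13.9 kcal/mol of electronic energy to distort partner A, the 7.8 kcal/mol of electronic energy to distort partner B and the electronic interaction energy of -18.3 kcal/mol between them add up to the barrier of 3.4 kcal/mol in electronic energy above the separated molecules at B3LYP-D3(BJ)/def2-SVP in the gas phase. From the other starting point, the computed climb is a barrier in electronic energy above the complex of the two partners at ωB97M-V/def2-TZVP//B3LYP-D3(BJ)/def2-SVP in the gas phase that comes to 14.5 kcal/mol. The blind forecast of 11.0 kcal/mol for the barrier in electronic energy above the complex of the two partners at ωB97M-V/def2-TZVP//B3LYP-D3(BJ)/def2-SVP in the gas phase was 3.5 kcal/mol too low.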